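What does the step `CC[C@@:4]1(C2OCCO2)[CH2:6][C:3](=O)[O:7]1>>CC[C:4](C1OCCO1)=[CH2:6].O=[C:3]=[O:7]` change, bond by bond, and what sits at its reacting atoms? As drawn, from left to right, this step is a loss of carbon dioxide from a beta-lactone ([2+2] cycloreversion to an alkene). C4 carries an ethyl group and a dioxolane ring, which is joined to it through the ring carbon between the two ring oxygens. C6 is a methylene carbon with two hydrogens, flanked by C4 and the carbonyl carbon C3. C3 bears a doubly bonded oxygen outside the ring and is singly bonded to O7, and O7 is bonded to C4. The reactant `CC[C@@:4]1(C2OCCO2)[CH2:6][C:3](=O)[O:7]1` holds two rings, one of four atoms and one of five. C4 is drawn with a defined configuration, and its four neighbours are C6, O7, the ethyl carbon and the dioxolane carbon. Two bonds break: C6-C3 and C4-O7. One product is the alkene `[CH2:6]=[C:4](CC)C1OCCO1`, with a terminal methylene at C6. C6-C4 rises to a double bond there, and C4 has three neighbours, with no configuration drawn. The other product is carbon dioxide, `O=[C:3]=[O:7]`. O7-C3 rises to a double bond in it, and C3 ends up with two doubly bonded oxygens, O7 and the former carbonyl oxygen. A reaction energy is the difference between the separate, relaxed molecules of the two sides; the geometries come from B3LYP-D3(BJ)/def2-SVP and stay the same at both levels; electronic energies in the gas phase are used throughout. The reaction energy of this step is -3.4 kcal/mol at B3LYP-D3(BJ)/def2-SVP, -10.2 kcal/mol at B3LYP-D3(BJ)/def2-TZVP; that is a shift of -6.8 kcal/mol. Within the class, over 172 counted steps, the shift has its median at -6.0 kcal/mol; -6.7 kcal/mol to -5.1 kcal/mol holds eight of ten; this step is among those counted and lies under that span. For a further step in this class, its reaction energy at B3LYP-D3(BJ)/def2-SVP less 6.0 kcal/mol stands for the one at B3LYP-D3(BJ)/def2-TZVP, with a margin of 0.9 kcal/mol (how far the span above reaches from its median); such a margin covers the move from one level to the other and says nothing of the error left at the second. For this step the rule yields -3.4 kcal/mol less 6.0 kcal/mol, that is -9.4 kcal/mol, against -10.2 kcal/mol at B3LYP-D3(BJ)/def2-TZVP, a gap of 0.8 kcal/mol, inside the margin; since the margin is the span's longer side, a step beyond the end nearer the median can still lie inside it.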